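`C[C@:5](C(F)(F)C(F)(F)F)([CH2:2][CH:1]=[CH2:7])[CH:6]=[CH2:8]>>C/[C:5](C(F)(F)C(F)(F)F)=[CH:6]\[CH2:8][CH2:7][CH:1]=[CH2:2]`

`C[C@@:5](C(=O)C(F)(F)F)([CH2:2][CH:1]=[CH2:7])[CH:6]=[CH2:8]>>C/[C:5](C(=O)C(F)(F)F)=[CH:6]\[CH2:8][CH2:7][CH:1]=[CH2:2]`

Each of the two reactions drawn here, read from left to right, is a Cope rearrangement.

What stays the same in the pentafluoroethyl member and the trifluoroacetyl member is the reacting chain of six carbon atoms: C7, C1, C2, C5, C6 and C8. Each reactant is an open-chain diene. C7 and C8 are methylene ends, with C7 double-bonded to C1 and C8 double-bonded to C6. C1 is joined to the methylene carbon C2, and C2 to C5, a quaternary carbon that also holds C6, a methyl group and the one group that is changed. In both reactions, C7-C8 forms and C2-C5 breaks; C1-C2 and C5-C6 each rise to a double bond, while C7-C1 and C6-C8 each drop to a single bond. The changed group therefore stands on an atom that loses a bond. In the pentafluoroethyl member, C5 carries a difluoromethylene carbon bearing a trifluoromethyl group; in the trifluoroacetyl member, it carries a carbonyl carbon bearing a trifluoromethyl group. Each product is again an open-chain diene: C2 is a methylene end double-bonded to C1, C1 is joined through C7 and C8 to C6, and C6 is double-bonded to C5, which keeps the methyl group and the changed group.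

Both members' barriers are counted from the reactant at its lowest located minimum; each structure is the one optimised in the gas phase, with the solvent model added by a single-point calculation; all barriers here are electronic energies from one level, B3LYP-D3(BJ)/def2-SVP; which barrier is the lower is said only for gaps over 1.0 kcal/mol. In the gas phase, the pentafluoroethyl member has a barrier of 27.7 kcal/mol and the trifluoroacetyl member one of 25.0 kcal/mol; the gap is 2.7 kcal/mol, and the lower barrier is the trifluoroacetyl member's. In a conductor-like polarizable continuum model of acetonitrile one finds a barrier of 27.9 kcal/mol for the pentafluoroethyl member and of 24.4 kcal/mol for the trifluoroacetyl member, a gap of 3.5 kcal/mol with the trifluoroacetyl member as the lower. The barriers move by +0.2 kcal/mol for the pentafluoroethyl member and by -0.6 kcal/mol for the trifluoroacetyl member between the gas phase and the conductor-like model of acetonitrile; the trifluoroacetyl member's barrier less the pentafluoroethyl member's makes a gap of -2.7 kcal/mol before the change and of -3.5 kcal/mol after, a move of 0.8 kcal/mol. Across 254 counted pairs of 197 reactions in this class, a barrier's move has a median size of 0.2 kcal/mol, a gap's move one of 0.3 kcal/mol, and eight of ten gaps move by no more than 0.5 kcal/mol; counted over the 154 pairs whose gap is called in the gas phase: the same order in the conductor-like model of acetonitrile in 148, the other order in none, too close to call in 6; the count takes in this pair too. If a further pair of this class is in question, take the gap in the gas phase as the estimate of the gap in the conductor-like model of acetonitrile, usually to within 0.5 kcal/mol; a single barrier moves no further here than a gap: 0.2 kcal/mol in the median against 0.3 kcal/mol; the 0.5 kcal/mol comes from the spread of the gaps' moves and says nothing of the error of the continuum model. Worked on this pair: a move of 0.8 kcal/mol, beyond the allowance of 0.5 kcal/mol; the order of the two holds, with the trifluoroacetyl member the lower in the gas phase as in the conductor-like model of acetonitrile.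

How often such an estimate holds was counted on some computed cases of the class; for further cases it may hold less often.

With the geometries unchanged, a better level, ωB97M-V/def2-TZVP, gives gas-phase barriers of 34.7 kcal/mol for the pentafluoroethyl member and 33.8 kcal/mol for the trifluoroacetyl member. By those values the two barriers are too close to rank.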